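Which bonds have to be made and broken in `[CH:9]#[N+:3][S-:1].C[C:6](C)=[CH:2]OC(F)(F)F>>C[C:6]1(C)[S:1][N:3]=[CH:9][C@@H:2]1OC(F)(F)F`? As drawn, from left to right, this step is a 1,3-dipolar cycloaddition of a nitrile sulfide to an alkene.

Two bonds form, C9-C2 and S1-C6, and none of the bonds in the drawing breaks. C9-N3 drops from a triple to a double bond, and C2-C6 drops to a single bond.

What does each reactant bring to these bonds? The molecule `[CH:9]#[N+:3][S-:1]` is an open chain of three heavy atoms. C9 carries one hydrogen, N3 bears the formal positive charge, and S1, at the other end of the chain, bears the formal negative charge. In `C[C:6](C)=[CH:2]OC(F)(F)F`, the double bond joins C6 to C2. C6 carries two methyl groups. C2 carries one hydrogen and a trifluoromethoxy group, whose oxygen links C2 to a carbon with three fluorine atoms.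

What stands at these atoms in the product? The molecule `C[C:6]1(C)[S:1][N:3]=[CH:9][C@@H:2]1OC(F)(F)F` is a five-membered ring of S1, N3, C9, C2 and C6, and it has no formal charges. S1 is a neutral ring sulfur with two single bonds. C2 is the one stereocentre of the drawing.

As its zero a barrier has the separated molecules; barriers are told in electronic energy, at B3LYP-D3(BJ)/def2-SVP; no structure was relaxed in a solvent model: each such model acts on the gas-phase geometries as they are. This step's barrier stands at 8.3 kcal/mol in the gas phase and at 9.6 kcal/mol in a conductor-like polarizable continuum model of toluene: a change of +1.3 kcal/mol. Looking at all 570 counted steps of this class, a median shift of +1.4 kcal/mol is found, and a span of +0.9 kcal/mol to +2.3 kcal/mol for eight of ten; this step belongs to those counted and lies within that span. Where a further step of this class comes in, the class's rule gives that step's barrier in the conductor-like model of toluene as the one in the gas phase plus 1.4 kcal/mol, plus or minus 0.9 kcal/mol (so far does the span reach from its median); such a margin leaves the continuum model's own error aside; more than half of the median shift is margin here (0.9 kcal/mol of 1.4 kcal/mol): the direction carries to a further step, the size much less so. Taking this step as the case, 8.3 kcal/mol plus 1.4 kcal/mol is 9.7 kcal/mol; computed in the conductor-like model of toluene, the barrier is 9.6 kcal/mol, so that 0.1 kcal/mol lies between the two, inside the margin; with nothing added the gap would be 1.3 kcal/mol.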